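Three bonds to hydrogen are at stake in `COc1cccc([C:1]2=[CH:9][CH2:8]N(C)[CH2:7]2)c1>>COc1cccc(-[c:1]2[cH:9][cH:8]n(C)[cH:7]2)c1.[H][H]`: H8-H7 forms, while C8-H8 and C7-H7 break. Everything else that changes is a matter of bond order inside the ring. The reactant ring has five members, four carbons and one nitrogen, and the nitrogen carries a methyl group. This ring holds one carbon-carbon double bond, C9-C1. C1 carries the aryl group, a phenyl ring with a methoxy group meta to the point of attachment. C8 and C7 are the two methylene carbons, both bonded to the nitrogen; C8 is also bonded to C9, and C7 to C1. Each of these two carbons gives up one of its two hydrogens: H8 comes from C8 and H7 from C7. The two hydrogens that end up in one molecule thus start on two different carbons, with the nitrogen between those carbons in the ring. C9 keeps its one hydrogen, and C1, which bears no hydrogen, keeps its aryl group. The product ring is a pyrrole, with the same atoms in the same sequence. In a Kekulé drawing of that pyrrole, C8-C9 and C1-C7 are the double bonds and C9-C1 is a single bond. Set against the reactant, C8-C9 rises to a double bond, C1-C7 rises to a double bond and C9-C1 drops to a single bond. The ring thus holds two double bonds in place of one. The methoxy group, the phenyl ring and the methyl group on nitrogen keep all their bonds as drawn. The second product is dihydrogen, made of H8 and H7 alone.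

Each number in a solvent rests on single points at the gas-phase geometries, in electronic energy at B3LYP-D3(BJ)/def2-SVP, and is set against the gas phase; the barrier is counted from the minimum at the reactant end of the path; up to 0.5 kcal/mol counts as about the same. The saddle point in question links the ring with its two methylene carbons to the pyrrole and dihydrogen. The calculation finds a barrier of 45.9 kcal/mol in the gas phase. In the conductor-like model acetonitrile lowers the barrier by 1.3 kcal/mol and toluene lowers it by 0.7 kcal/mol. In SMD acetonitrile lowers the barrier by 1.1 kcal/mol and toluene lowers it by 0.3 kcal/mol: the second counts as about the same as in the gas phase. For each solvent the two continuum models, the conductor-like one and SMD, give barriers within 0.5 kcal/mol of each other. Charges are IAO charges. The named atoms are the ring carbons C1, C7, C8 and C9 and the hydrogens H7 and H8; at them C8-H8 and C7-H7 break, H8-H7 forms, C8-C9 and C1-C7 rise to double bonds and C9-C1 drops to a single bond. The named atoms bear 0.20 e less charge, whatever its sign, at the transition state than at the reactant end of the path. In every 100 steps computed alike whose named atoms bear over 0.10 e less charge, signs aside, at the transition state, acetonitrile in the conductor-like model lowers the barrier in 31, raises it in 33 and leaves it about the same in 36: this step belongs to the 31 with the lower barrier; in SMD acetonitrile lowers this step's barrier.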